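In the step `COc1cccc([S@@:5](=O)[O:1][CH2:6][C:9]#[C:2]C)c1>>COc1cccc([S:5](=O)([C:2](C)=[C:9]=[CH2:6])=[O:1])c1`, which moves first, the bond that forms or the bond that breaks?

As drawn, from left to right, this step is a [2,3] rearrangement of a propargyl sulfinate to an allenyl sulfone.

The drawing settles the connectivity. S5 carries an aryl ring with a methoxy group, a doubly bonded oxygen and O1, and O1 is tied to the methylene carbon C6. C6 is joined to C9, and C9 is triple-bonded to C2, which bears a methyl group. C2-S5 forms and C6-O1 breaks. In the drawn product, C9-C6 and O1-S5 are double bonds, and C2-C9 has dropped to a double bond. The drawing leaves the remaining matters open. How long are the two reacting bonds at the saddle point, how far has each travelled, and what does the passage cost?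

At the transition state, S5, O1, C6, C9 and C2 form a ring of five atoms. The optimised saddle point, with a single imaginary frequency of 258i cm-1, shows lengths of 1.97 Å for C2-S5 and 1.65 Å for C6-O1 at the transition state. The ends of the path supply the yardsticks, with a C6-O1 distance of 1.43 Å at the reactant end of the path and a C2-S5 distance of 1.82 Å at the product end of the path.

How far has each bond come? Here, the bond orders are of Wiberg's kind, in the IAO basis and the charges are IAO charges, at B3LYP-D3(BJ)/def2-SVP. The saddle point carries a C2-S5 bond order of 0.57 at the transition state and a C6-O1 bond order of 0.66. C2-S5 has covered 78% of the way to its product bond order, while C6-O1 has covered 30% of the way to its product bond order. This answers the opening question: along the path C2-S5 changes before C6-O1. Taking both bonds into account, the two forming and breaking bonds have made 54% of their change in bond order on average at the transition state, and this is a central transition state. The path runs in one stage.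

Which bond carries the motion across the saddle point? In the calculation, C6-O1 makes up 85% of the stretching of the two forming and breaking bonds in the imaginary mode.

What happens to the charges on the two atoms of the new bond? The calculation has S5 with a charge of 1.23 e at the reactant end of the path and S5 with a charge of 1.65 e at the transition state. Its other partner appears as C2 with a charge of -0.03 e at the reactant end of the path and C2 with a charge of -0.17 e at the transition state.

How high is the barrier? In what follows, unless something else is named, barriers are counted from the reactant at its lowest located minimum and given in electronic energy, in the gas phase, at ωB97M-V/def2-TZVP//B3LYP-D3(BJ)/def2-SVP. In the calculation, with the saddle point and the minima on both sides kept as optimised at B3LYP-D3(BJ)/def2-SVP, the barrier in electronic energy above the reactant at its lowest located minimum in the gas phase comes to 32.9 kcal/mol at B3LYP-D3(BJ)/def2-SVP, 35.7 kcal/mol at M06-2X/6-311+G(d,p), 22.5 kcal/mol at PBE0-D3(BJ)/def2-TZVP, 28.1 kcal/mol at ωB97X-D/def2-TZVP and 28.1 kcal/mol at ωB97M-V/def2-TZVP.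

Does a continuum medium change the height? For the polar case, at B3LYP-D3(BJ)/def2-SVP, in electronic energy, the SMD (solvation model based on density) continuum model of acetonitrile in place of the gas phase lowers the barrier, counted from the reactant at its lowest located minimum, by 1.2 kcal/mol.

Where does the step end? The calculation places it at a reaction energy of -12.8 kcal/mol in electronic energy between the reactant and the product, each at its lowest located minimum at ωB97M-V/def2-TZVP//B3LYP-D3(BJ)/def2-SVP in the gas phase.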